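The first thought on seeing the structures goes to the two molecules that must join here: `C[C:7](=[CH2:9])[C:5](F)=[CH2:3].FC[CH:1]=[O:4]>>C[C:7]1=[C:5](F)[CH2:3][C@H:1](CF)[O:4][CH2:9]1`.

The step drawn here, read from left to right, is a hetero-Diels-Alder reaction of a diene with a heterodienophile.

Partner A is `[CH2:9]=[C:7](C)[C:5](=[CH2:3])F`, which bears C3, C5, C7 and C9, and partner B is `[O:4]=[CH:1]CF`, which bears C1 and O4.

Which atoms end up linked? In the drawing, C3 meets C1 and C9 meets O4, so two bonds form. A ring of six atoms closes, running O4, C1, C3, C5, C7, C9 and back to O4. The methyl group stays on C7, the fluorine stays on C5 and the fluoromethyl group stays on C1. C5-C7 rises to a double bond. Each of C3-C5, C7-C9 and C1-O4 drops to a single bond.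

How high should the climb be? The forecaster reasoned that a carbonyl group is a poor partner for a plain diene. It argued that the fluoromethyl group on C1 should make the aldehyde more electrophilic and lower the barrier somewhat. The methyl group on C7 should raise the donor ability of the chain, and the fluorine on C5 should help C3. The forecaster expected a large penalty in entropy for bringing two molecules together. It guessed a figure for the barrier from these items.

How long should the two forming bonds be? The forecaster reasoned that the carbon-carbon bond would lead, since charge should flow from C3 into the carbonyl carbon. It expected the bond from O4 to C9 to lag and stay long, because the oxygen lone pairs should hold negative charge comfortably and the bond to a neutral chain end should be weak. It guessed a length for each of the two.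

What should the transition state look like as a whole? The forecaster concluded that ring bonds only partly formed would put it in the central region.

Now to the calculation. How high is the climb? Here the level is ωB97M-V/def2-TZVP//B3LYP-D3(BJ)/def2-SVP in the gas phase, energies are told in free energy (low modes after Grimme, 1 M) and a barrier is measured from the separated molecules, save where something else is named. The path computed for this step runs through the exo saddle point. The calculation arrives at a barrier of 36.2 kcal/mol at ωB97M-V/def2-TZVP//B3LYP-D3(BJ)/def2-SVP in the gas phase, in free energy (low modes after Grimme, 1 M), above the separated molecules. The blind forecast of 30.0 kcal/mol for the barrier in free energy (low modes after Grimme, 1 M) above the separated molecules at ωB97M-V/def2-TZVP//B3LYP-D3(BJ)/def2-SVP in the gas phase lies 6.2 kcal/mol under the calculated value.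

How does the product side compare with the start? Ring closure comes with a reaction energy of -13.1 kcal/mol at ωB97M-V/def2-TZVP//B3LYP-D3(BJ)/def2-SVP in the gas phase, in free energy (low modes after Grimme, 1 M), between the separate, relaxed molecules of the two sides.

Which pair of frontier orbitals lies closer? The two orbitals of the first pairing are the HOMO of partner A at -6.6 eV at B3LYP-D3(BJ)/def2-SVP and the LUMO of partner B at -1.3 eV at B3LYP-D3(BJ)/def2-SVP. Those of the second pairing are the HOMO of partner B at -7.5 eV at B3LYP-D3(BJ)/def2-SVP and the LUMO of partner A at -1.0 eV at B3LYP-D3(BJ)/def2-SVP. The gap from the HOMO of partner A to the LUMO of partner B at B3LYP-D3(BJ)/def2-SVP, 5.2 eV, is smaller than the gap from the HOMO of partner B to the LUMO of partner A at B3LYP-D3(BJ)/def2-SVP, 6.5 eV.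

Where do the two forming bonds stand at the saddle point? Take the carbon-carbon contact. The optimised structure has C3-C1 at 1.98 Å at the transition state. The forecast of 2.05 Å for C3-C1 is 0.07 Å longer than the calculated value and counts as a hit.

For the oxygen end of the ring, the calculation shows C9-O4 at 2.13 Å. The forecast of 2.40 Å for C9-O4 is 0.27 Å longer than the calculated value. The ring that closes has C3-C1 at 1.53 Å at the product end of the path and C9-O4 at 1.41 Å.

What does the path look like overall? Along the path the bonds change in one stage.

The bond orders are of Wiberg's kind, in the IAO basis and the charges are IAO charges, at B3LYP-D3(BJ)/def2-SVP. How far have the bonds come by the saddle point? The two new bonds show a bond order of 0.50 for C3-C1 at the transition state and a bond order of 0.30 for C9-O4. The chain carries a bond order of 1.31 for C5-C7, a bond order of 1.36 for C3-C5 and a bond order of 1.51 for C7-C9. The carbonyl group retains a bond order of 1.44 for C1-O4. C3-C1 has made 50% of its change in bond order, and C9-O4 has made 31% of its change in bond order. At the transition state, C3-C1 is further along than C9-O4. The two forming bonds have made 40% of their change in bond order on average at the transition state. The blind forecast that the transition state would be central holds: the transition state is central.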